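On the board stands `CC[C@@:4]1(c2ncco2)[CH2:8][C:6](=O)[O:1]1>>CC[C:4](c1ncco1)=[CH2:8].O=[C:6]=[O:1]`, and the forecaster reasoned at once that the ring would open in one uneven step. As drawn, from left to right, this step is a loss of carbon dioxide from a beta-lactone ([2+2] cycloreversion to an alkene).

Let us read the drawing slowly before we go on. The lactone ring has four atoms. C4 carries the ethyl group and the oxazole ring, and it is bonded to O1 and to C8. C8 is the ring methylene and is joined to the carbonyl carbon C6, and C6 is bonded to O1. Two bonds break, C8-C6 and C4-O1. C8-C4 rises to a double bond in the alkene, and O1-C6 rises to a double bond in carbon dioxide.

Now we follow the reasoning through. The forecaster reasoned that the two breaking bonds should differ greatly in polarity. Positive charge should gather at C4 as C4-O1 stretches, and it should spread into the oxazole ring with help from the ethyl group. The departing oxygen should carry the negative charge. The forecaster argued that this substitution at C4 would pull the barrier down from that of a bare lactone. It reasoned that a real cost should remain, because the ring bonds must stretch and the gain from carbon dioxide would arrive only late. The forecaster concluded that C4-O1 should stretch until clearly broken in character, while C8-C6 should trail and stay partly bonded. It guessed a figure for the barrier and a length for each breaking bond. The forecaster concluded that the saddle point would be central, with one bond running ahead and the other trailing.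

We turn to the calculation and take the energies to start with. What follows is electronic energy at ωB97M-V/def2-TZVP on geometries from B3LYP-D3(BJ)/def2-SVP in the gas phase wherever nothing else is named, with each barrier counted from the reactant at its lowest located minimum. The balance of the whole step is a reaction energy of -9.9 kcal/mol in electronic energy between the separate, relaxed molecules of the two sides at ωB97M-V/def2-TZVP//B3LYP-D3(BJ)/def2-SVP in the gas phase. How high is the climb on the way there? Keeping the structures of the saddle point and of the minima on both sides as B3LYP-D3(BJ)/def2-SVP gave them, the barrier in electronic energy above the reactant at its lowest located minimum in the gas phase is 29.3 kcal/mol at B3LYP-D3(BJ)/def2-SVP, 29.2 kcal/mol at B3LYP/6-31G(d), 40.4 kcal/mol at M06-2X/6-31G(d), 38.0 kcal/mol at M06-2X/def2-TZVP and 38.2 kcal/mol at ωB97M-V/def2-TZVP. The blind forecast of 34.0 kcal/mol for the barrier in electronic energy above the reactant at its lowest located minimum at ωB97M-V/def2-TZVP//B3LYP-D3(BJ)/def2-SVP in the gas phase came out 4.2 kcal/mol too low.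

Geometry comes next, and we stay with the two breaking bonds. We begin with the carbon-carbon bond of the ring. The optimised structures have C8-C6 at 1.52 Å at the reactant end of the path and C8-C6 at 1.71 Å at the transition state. The forecast of 1.92 Å for C8-C6 came out 0.21 Å too long.

Now we move across the ring to the carbon-oxygen bond. Here the computed geometries give C4-O1 at 1.49 Å at the reactant end of the path and C4-O1 at 2.26 Å at the transition state. The forecast of 2.10 Å for C4-O1 came out 0.16 Å too short.

Now we weigh the ring bonds, and the bond orders are of Wiberg's kind, in the IAO basis and the charges are IAO charges, at B3LYP-D3(BJ)/def2-SVP. The pair that breaks carries a bond order of 0.65 for C8-C6 at the transition state and a bond order of 0.14 for C4-O1. Beside them on the board we write a bond order of 1.19 for C8-C4 and a bond order of 1.48 for O1-C6. How far has each breaking bond travelled? C8-C6 has covered 31% of the way to its product bond order, and C4-O1 has covered 84% of the way to its product bond order. On average the two breaking bonds stand at 58% of their change in bond order, and the calculation adds a synchronicity of 0.55 at the transition state. The blind forecast that the transition state would be central holds: the saddle point is central.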